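`C[Si](C)(C)O[C@@H]1C[C@@H:6]2[N:3]=[N:4][C@H:2]1[CH:1]=[N:9]2`

The question is how high the barrier of this step is, and what that number becomes under each way of quoting it. The reacting carbons C2 and C6 are the two bridgeheads of a bicycle. C2 carries N4 and C1, and C6 carries N3 and N9, while N3 and N4 are joined by a double bond and so are C1 and N9. The trimethylsilyloxy group stands on the ring carbon next to C2, and a methylene group links that carbon to C6. The step as drawn is `C[Si](C)(C)O[C@@H]1C[C@@H:6]2[N:3]=[N:4][C@H:2]1[CH:1]=[N:9]2>>C[Si](C)(C)O[C@@H]1C[CH:6]=[N:9][CH:1]=[CH:2]1.[N:4]#[N:3]`. The step drawn here, read from left to right, is a retro-Diels-Alder loss of dinitrogen from the bicyclic adduct of an azine and an alkene. C2-N4 and N3-C6 break, and the two nitrogens leave as `N#N`. C2-C1 rises to a double bond, C6-N9 rises to a double bond, and N9-C1 drops to a single bond. The other product, `C[Si](C)(C)O[C@H]1C=CN=CC1`, has a six-membered ring.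

How high is the saddle point above the reactant? How far does that number move with the kind of energy, and how far with the level? Where does the step end?

The setting, unless another is named: electronic energy, ωB97M-V/def2-TZVP//B3LYP-D3(BJ)/def2-SVP, the gas phase; a barrier is measured from the reactant at its lowest located minimum. The calculation finds a barrier above the reactant at its lowest located minimum, in electronic energy at ωB97M-V/def2-TZVP//B3LYP-D3(BJ)/def2-SVP in the gas phase that comes to 10.2 kcal/mol. The zero-point term brings a barrier above the reactant at its lowest located minimum, in electronic energy with zero-point energy at ωB97M-V/def2-TZVP//B3LYP-D3(BJ)/def2-SVP in the gas phase that comes to 8.2 kcal/mol. Enthalpy comes next, with a barrier above the reactant at its lowest located minimum, in enthalpy at ωB97M-V/def2-TZVP//B3LYP-D3(BJ)/def2-SVP in the gas phase that comes to 8.5 kcal/mol. The harmonic treatment then yields a barrier above the reactant at its lowest located minimum, in free energy (harmonic, 1 atm) at ωB97M-V/def2-TZVP//B3LYP-D3(BJ)/def2-SVP in the gas phase that comes to 7.5 kcal/mol. The low modes after Grimme give a barrier above the reactant at its lowest located minimum, in free energy (low modes after Grimme, 1 atm) at ωB97M-V/def2-TZVP//B3LYP-D3(BJ)/def2-SVP in the gas phase that comes to 7.7 kcal/mol.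

The standard state of a free energy for a dissolved species is the reference concentration to which that free energy is referred. On that footing the harmonic treatment shows a barrier above the reactant at its lowest located minimum, in free energy (harmonic, 1 M) at ωB97M-V/def2-TZVP//B3LYP-D3(BJ)/def2-SVP in the gas phase that comes to 7.5 kcal/mol. The Grimme treatment shows a barrier above the reactant at its lowest located minimum, in free energy (low modes after Grimme, 1 M) at ωB97M-V/def2-TZVP//B3LYP-D3(BJ)/def2-SVP in the gas phase that comes to 7.7 kcal/mol.

The geometries can stay as they are while the level of the energy changes. One set of structures, the saddle point and the minima on both sides as optimised at B3LYP-D3(BJ)/def2-SVP, gives a barrier in electronic energy above the reactant at its lowest located minimum in the gas phase of 7.1 kcal/mol at B3LYP-D3(BJ)/def2-SVP, 5.7 kcal/mol at B3LYP-D3(BJ)/def2-TZVP, 9.7 kcal/mol at M06-2X/6-31G(d), 10.6 kcal/mol at ωB97X-D/def2-TZVP and 10.2 kcal/mol at ωB97M-V/def2-TZVP. Each level can also be set against the one that produced the geometries. With B3LYP-D3(BJ)/def2-SVP as the reference, B3LYP-D3(BJ)/def2-TZVP//B3LYP-D3(BJ)/def2-SVP gives a barrier, counted from the reactant at its lowest located minimum, that is 1.4 kcal/mol lower, in electronic energy in the gas phase. With B3LYP-D3(BJ)/def2-SVP as the reference, M06-2X/6-31G(d)//B3LYP-D3(BJ)/def2-SVP gives a barrier, counted from the reactant at its lowest located minimum, that is 2.6 kcal/mol higher, in electronic energy in the gas phase. With B3LYP-D3(BJ)/def2-SVP as the reference, ωB97X-D/def2-TZVP//B3LYP-D3(BJ)/def2-SVP gives a barrier, counted from the reactant at its lowest located minimum, that is 3.5 kcal/mol higher, in electronic energy in the gas phase.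

The step has a -34.8 kcal/mol reaction energy between the minima at the two ends of the path, in electronic energy at B3LYP-D3(BJ)/def2-SVP in the gas phase. It also has a -36.7 kcal/mol reaction energy between the minima at the two ends of the path, in electronic energy at ωB97M-V/def2-TZVP//B3LYP-D3(BJ)/def2-SVP in the gas phase.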